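The reactant `C[N:6]1[NH:1][N:2](O)[CH:9]=[C:4]1N` is a ring of five atoms: N1, N2, C9, C4 and N6. N1 carries a hydrogen and sits between the two other nitrogens. N2 bears a hydroxyl group, N6 a methyl group. C4 bears an amino group, while C9 is a plain methine carbon, joined to C4 by the double bond of the ring.

What must happen can be read from the labelled reaction `C[N:6]1[C:4](N)=[CH:9][N:2](O)[NH:1]1>>C/[N:6]=[NH+:1]/[N-:2]O.N[C:4]#[CH:9]`. N2-C9 breaks and N6-C4 breaks. The ring then falls into a chain of three nitrogens, `C/[N:6]=[NH+:1]/[N-:2]O`, drawn with a positive charge on N1 and a negative one on N2, and the alkyne `C#CN`, which keeps the amino group.

What would one expect from the drawings alone? The forecaster reasoned that a fully bonded ring is traded for a charged three-atom fragment and a terminal alkyne. It reasoned that such products should lie high above the ring. The transition state was therefore expected to be late, with a high barrier to match.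

On the sequence, the forecaster argued that the two breaking bonds are unlike. The amino group on C4 was thought to steady positive charge as N6-C4 stretches. The bare methine C9 and the hydroxyl group on N2 were expected to give N2-C9 no such help. The forecaster concluded that N6-C4 would change before N2-C9. It pictured a path in two stages through one transition state.

Now the path itself, from the ring toward the fragments. Two conventions come before any number: what follows is electronic energy at B3LYP-D3(BJ)/def2-SVP in the gas phase wherever nothing else is named, with each barrier counted from the minimum at the reactant end of the path, and bond orders are Wiberg bond orders in the IAO basis.

Where do the two ring bonds stand near the start of the stretch? 4% into the stretch of the path in which the bonds change, the electronic energy at B3LYP-D3(BJ)/def2-SVP in the gas phase stands at 11.6 kcal/mol above the minimum at the reactant end of the path; N2-C9 is 1.55 Å long (bond order 0.95), N6-C4 is 1.51 Å long (1.00).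

Which of the two goes on from there? As to the sequence, the blind forecast that N6-C4 would change before N2-C9 along the path does not hold: along the path N6-C4 and N2-C9 change together. The forecast that the path would run in two stages does not hold: the path has a single stage.

Where along the way does the top of the path lie? The calculation finds that the transition state comes at 61% of the stretch of the path in which the bonds change. On its position, the blind forecast that the transition state would be late holds: judged by how far the bond changes have come, the transition state is late.

How high is that top? The climb comes out as a barrier of 61.7 kcal/mol in electronic energy above the minimum at the reactant end of the path at B3LYP-D3(BJ)/def2-SVP in the gas phase. A single-point energy on the same geometries gives a barrier of 69.9 kcal/mol in electronic energy above the minimum at the reactant end of the path at ωB97M-V/def2-TZVP//B3LYP-D3(BJ)/def2-SVP in the gas phase. Concerning the height, the blind forecast of 45.0 kcal/mol for the barrier in electronic energy above the minimum at the reactant end of the path at B3LYP-D3(BJ)/def2-SVP in the gas phase was 16.7 kcal/mol too low.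

What remains between the two fragments at the product end of the stretch? The things to look at are again the two distances across the opened ring and the energy. 98% into the stretch of the path in which the bonds change, the electronic energy at B3LYP-D3(BJ)/def2-SVP in the gas phase stands at 49.2 kcal/mol above the minimum at the reactant end of the path; N2-C9 is 2.54 Å long (bond order 0.06), N6-C4 is 2.52 Å long (0.06).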